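Two small cumulated molecules meet in this step, `O=[C:5]=[NH:1].N=[C:6]=[N:4][NH:2]N>>[H]/N=[C:6]([C:5](=O)[NH2:1])/[N:4]=[N:2]/N`: an isocyanate that carries one hydrogen on nitrogen, and a carbodiimide whose substituted nitrogen bears a chain of two further nitrogen atoms. As drawn, C5-C6 forms, N1-H2 forms and N2-H2 breaks, and the reacting atoms close a ring of six atoms at the transition state. In the calculation, the reactant end of the path is one complex in which the two partners lie side by side.

Reactant end of the path, transition state, product end: in that order, the Wiberg orders (IAO basis, at B3LYP-D3(BJ)/def2-SVP) of the bonds that change: C5-C6 0.00, 0.36, 0.91; N1-H2 0.03, 0.22, 0.84; N2-H2 0.87, 0.67, 0.06; C5-N1 1.97, 1.67, 1.27; N4-N2 0.98, 1.35, 1.67; C6-N4 1.90, 1.45, 1.07.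

C5-C6 joins the central carbon of the isocyanate to the central carbon of the carbodiimide, whereas N1-H2 places the transferred hydrogen on the isocyanate nitrogen, which ends as the amide nitrogen of the product; according to the computed orders, of the bonds that form or break, C5-C6, which forms, has come furthest at the transition state, 40% of its change in bond order, and N1-H2, which forms, least, 23%. C5-C6 and N1-H2 make up 46% and 43% of the stretching of the three forming and breaking bonds in the transition state's imaginary mode (614i cm-1): the largest shares.

In e, and once more in the order reactant end of the path, transition state, product end, the named atoms bear these IAO charges, at B3LYP-D3(BJ)/def2-SVP: C5 0.52, 0.44, 0.38; N1 -0.47, -0.52, -0.48; H2 0.25, 0.27, 0.27; N2 -0.18, -0.05, -0.02; N4 -0.25, -0.14, -0.21; C6 0.29, 0.16, 0.18.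

C6 is the carbodiimide carbon, held between an unlabelled imine nitrogen and N4, and the largest shift toward negative charge among the named atoms on the way to the transition state is C6's: 0.13 e. N2 is the nitrogen next to N4 in the chain; it carries H2 and a terminal amino group in the drawn reactant, and the largest shift toward positive charge among the named atoms on the way to the transition state is N2's: 0.13 e. The Wiberg orders of an atom's own changing bonds, summed at the reactant end of the path, then at the transition state, then at the product end: C6 (C5-C6 and C6-N4): 1.90, 1.81, 1.98, with a value at the transition state that is neither its lowest nor its highest by as much as 0.10; N2 (N2-H2 and N4-N2): 1.85, 2.02, 1.73, with its highest value at the transition state.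

For the passage of the two partners through the ring of six atoms, the calculation gives a 31.5 kcal/mol barrier in electronic energy above the separated molecules at ωB97M-V/def2-TZVP//B3LYP-D3(BJ)/def2-SVP in the gas phase.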